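Four bonds change in `COC(OC)[C@@H:7]1[CH:2]=[CH:5][O:3]1>>COC(OC)/[CH:7]=[CH:2]\[CH:5]=[O:3]`: O3-C7, O3-C5, C2-C7 and C5-C2. As drawn, from left to right, this step is a four-electron ring opening of a 2H-oxete.

The reactant `COC(OC)[C@@H]1C=CO1` contains a four-membered ring made of one oxygen and three carbons. With labels, `COC(OC)[C@@H:7]1[CH:2]=[CH:5][O:3]1`, the ring runs from O3 to C5, on to C2, on to C7 and back to O3. The double bond of the ring lies between C5 and C2, and C7 is the one saturated carbon of the ring. The product, with labels `COC(OC)/[CH:7]=[CH:2]\[CH:5]=[O:3]`, is an open chain in which the same four atoms stand in the sequence C7, C2, C5, O3.

The account of the step is short. O3-C7 breaks, and the ring opens there. No new bond forms between atoms that were unbonded in the reactant. O3-C5 rises to a double bond, and C5 becomes the carbon of an aldehyde group. C2-C7 rises to a double bond. C5-C2 drops to a single bond. Of the four changes, one is the loss of a bond and three are changes of order between atoms that stay bonded.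

The substituents are confined to one end of the ring. C7 bears one hydrogen and a dimethoxymethyl group, whose central carbon carries two methoxy groups and one hydrogen. These two methoxy groups therefore stand one carbon away from C7, and neither oxygen of them is a reacting atom. C2 and C5 each bear one hydrogen and nothing else, and O3 bears no substituent. C7 is a stereocentre in the reactant, drawn with one configuration, and it is a carbon of the double bond in the product, where it is a stereocentre no longer. In the product as drawn, the dimethoxymethyl group on C7 and the aldehyde carbon C5 on C2 stand cis across that double bond.

How far a bond has come means the share that it has made of its change in Wiberg bond order between the path's two ends; energies are electronic, at B3LYP-D3(BJ)/def2-SVP, in the gas phase, counted from the minimum at the reactant end of the path. 28.2 kcal/mol up to the saddle point, -26.2 kcal/mol from end to end of the path. The saddle point has O3-C7 at 2.00 Å (bond order 0.51). 49%: so far the breaking bond has come at the saddle point; over 209 steps of the class, computed alike, the median is 48%, and the middle eight tenths run from 45% to 57%: this step lies inside that span. Cut in two at their median reaction energy, -27.6 kcal/mol, these steps part so: the more downhill half has its saddle points at a median of 48%, the other half at 50%: 2 points apart, the more downhill half the less far along, but step by step the tie is weak (a correlation of +0.23 between reaction energy and progress; under +0.50): in this class the two halves do not part clearly; this step is of the less downhill half. Three classes computed alike, in the order of their median reaction energies, each with that median and with the median of how far the bonds have come at its saddle points: 65 steps of the kind a loss of carbon dioxide from a dioxazolone to an isocyanate (the Lossen type): -46.0 kcal/mol, 45%; this step's own class, 209 steps: -27.6 kcal/mol, 48%; 73 steps of the kind a 1,5-shift of an acyl group between the two oxygens of an enol ester of a 1,3-dicarbonyl compound: +0.3 kcal/mol, 50%. Within 9 points of the median of this step's class: there lie eight of ten or more of its steps, and so much a next step of the class has to allow for.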